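Let us start at the board with `CC(C)(C)[C:7]1=[CH:9][CH:2]=[CH:4][C@@:3]1(C)[CH:8]=O`. The ring has five carbons. C3 carries a methyl group and the formyl carbon C8, and it has no hydrogen. On one side of C3 stands C4, a ring carbon with one hydrogen; on the other stands C7, which carries the tert-butyl group. Now we write both sides: `CC(C)(C)[C:7]1=[CH:9][CH:2]=[CH:4][C@@:3]1(C)[CH:8]=O>>CC(C)(C)[C:7]1=[C:3](C)[C@H:4]([CH:8]=O)[CH:2]=[CH:9]1`. Reading across the arrow, C8-C4 forms and C8-C3 breaks, while the methyl group stays on C3 and the tert-butyl group stays on C7. In the ring, C3-C7 rises to a double bond, C2-C9 rises to a double bond, C4-C2 drops to a single bond and C9-C7 drops to a single bond.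

As drawn, from left to right, this step is a [1,5]-sigmatropic shift of an acyl group around a cyclopentadiene ring.

What do we want to know? How high is the saddle point of this step, what is the energy between its two sides, and how far do those numbers differ from level to level?

We find the saddle point and the minima on both sides by optimising at B3LYP-D3(BJ)/def2-SVP, and every other level here is a single point on those structures. The level is B3LYP-D3(BJ)/def2-SVP in the gas phase, the energies are given in electronic energy and a barrier is counted from the reactant at its lowest located minimum, unless something else is named. For the step from `CC(C)(C)C1=CC=C[C@@]1(C)C=O`, the calculation gives a barrier of 14.4 kcal/mol at B3LYP-D3(BJ)/def2-SVP in the gas phase, in electronic energy, above the reactant at its lowest located minimum. Across to `CC1=C(C(C)(C)C)C=C[C@H]1C=O`, we have a 0.9 kcal/mol reaction energy at B3LYP-D3(BJ)/def2-SVP in the gas phase, in electronic energy, between the reactant and the product, each at its lowest located minimum.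

Next we keep the basis set and take another functional, which brings us to PBE0-D3(BJ)/def2-SVP. This single point gives a barrier of 11.7 kcal/mol at PBE0-D3(BJ)/def2-SVP//B3LYP-D3(BJ)/def2-SVP in the gas phase, in electronic energy, above the reactant at its lowest located minimum. For the two ends of the step, we find a 0.7 kcal/mol reaction energy at PBE0-D3(BJ)/def2-SVP//B3LYP-D3(BJ)/def2-SVP in the gas phase, in electronic energy, between the reactant and the product, each at its lowest located minimum. In electronic energy in the gas phase, the change from B3LYP-D3(BJ)/def2-SVP to PBE0-D3(BJ)/def2-SVP//B3LYP-D3(BJ)/def2-SVP lowers the barrier, counted from the reactant at its lowest located minimum, by 2.7 kcal/mol.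

Our final level, ωB97M-V/def2-TZVP, brings another functional and another basis set. On the saddle point, we now have a barrier of 15.2 kcal/mol at ωB97M-V/def2-TZVP//B3LYP-D3(BJ)/def2-SVP in the gas phase, in electronic energy, above the reactant at its lowest located minimum. The step as a whole comes with a 1.1 kcal/mol reaction energy at ωB97M-V/def2-TZVP//B3LYP-D3(BJ)/def2-SVP in the gas phase, in electronic energy, between the reactant and the product, each at its lowest located minimum. In electronic energy in the gas phase, the change from B3LYP-D3(BJ)/def2-SVP to ωB97M-V/def2-TZVP//B3LYP-D3(BJ)/def2-SVP moves the barrier, counted from the reactant at its lowest located minimum, by 0.8 kcal/mol: the two values count as about the same.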